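`Br[C:8]([CH:5]=[CH2:7])=[CH2:1].c1coc(C[CH:9]=[O:6])c1`

What does a formyl group on C8 do to this ring closure, compared with a bromine?

Let us begin with the drawing and take it slowly. The bromo member is `Br[C:8]([CH:5]=[CH2:7])=[CH2:1].c1coc(C[CH:9]=[O:6])c1>>Br[C:8]1=[CH:5][CH2:7][C@@H:9](Cc2ccco2)[O:6][CH2:1]1`. In the diene `[CH2:7]=[CH:5][C:8](=[CH2:1])Br`, C7 and C1 are the two methylene ends, C5 and C8 lie between them, and the bromine sits on C8. The aldehyde `[O:6]=[CH:9]Cc1ccco1` brings C9 and O6, with a furan ring joined through a methylene to C9. As drawn, C7-C9 forms and C1-O6 forms, closing a ring of six atoms. C5-C8 rises to a double bond, while C7-C5, C8-C1 and C9-O6 drop to single bonds. The bromine stays on C8 in the product `BrC1=CC[C@@H](Cc2ccco2)OC1`.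

The formyl member starts from `[CH2:7]=[CH:5][C:8](=[CH2:1])C=O` and ends at `O=C[C:8]1=[CH:5][CH2:7][C@@H:9](Cc2ccco2)[O:6][CH2:1]1`, with the formyl group on C8 in place of the bromine and the aldehyde unchanged. C8 belongs to neither new bond. It is bonded directly to C1, one end of C1-O6, and to C5, itself bonded to C7. So the change sits next to a reacting atom.

From the structures alone, what would you guess? The forecaster reasoned that electron flow from the diene into the aldehyde carbonyl would drive this step, with C7 attacking C9. It reasoned that more electron density on the diene, above all at C7, should ease the step. Bromine on C8 should give back some density through its lone pairs and leave the diene nearly as nucleophilic as the parent. A formyl group on C8 should pull density out of the whole diene, and C7 should become less nucleophilic. The forecaster expected the bromo member to have the lower barrier and guessed a definite size for the gap.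

Energies are given in electronic energy at ωB97M-V/def2-TZVP//B3LYP-D3(BJ)/def2-SVP in the gas phase and a barrier is counted from the separated molecules, unless something else is named. The blind forecast that the bromo member would have the lower barrier does not hold: the barrier in electronic energy above the separated molecules at ωB97M-V/def2-TZVP//B3LYP-D3(BJ)/def2-SVP in the gas phase for the bromo member, 23.6 kcal/mol, is higher than that for the formyl member, 19.9 kcal/mol. On the size of the gap, the blind forecast of 3.0 kcal/mol for the gap by which the bromo member would lie below the other, both barriers taken in electronic energy above the separated molecules at ωB97M-V/def2-TZVP//B3LYP-D3(BJ)/def2-SVP in the gas phase, came out 6.7 kcal/mol too large. Going from the bromo member to the formyl member, the barrier in electronic energy above the separated molecules at ωB97M-V/def2-TZVP//B3LYP-D3(BJ)/def2-SVP in the gas phase of the formyl member lies 3.7 kcal/mol below that of the bromo member.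

Now look at the two transition states, one bond at a time. Bond orders are Wiberg bond orders in the IAO basis and charges are IAO charges, at B3LYP-D3(BJ)/def2-SVP. C1 is the neighbour of C8, and the bond to ask about next is C1-O6. Here C1-O6 at the transition state of the bromo member, 2.01 Å, is longer than that bond at the transition state of the formyl member, 1.97 Å. Then comes the other new bond, where C7-C9 at the transition state of the bromo member, 2.04 Å, is shorter than that bond at the transition state of the formyl member, 2.08 Å. On C1 itself, the charge on C1 at the transition state of the formyl member, -0.11 e, is more positive than that at the transition state of the bromo member, -0.14 e. For the remaining reacting atoms, the two members are about the same in the charge on C7, the charge on C9 and the charge on O6, all at the transition state. As for the position on the path, the transition state is central in both members.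

At the end of the step, the reaction energy in electronic energy between the separate, relaxed molecules of the two sides at ωB97M-V/def2-TZVP//B3LYP-D3(BJ)/def2-SVP in the gas phase for the formyl member, -33.6 kcal/mol, is lower than that for the bromo member, -30.7 kcal/mol. Finally, with the barriers taken once more, the barrier in electronic energy above the separated molecules at B3LYP-D3(BJ)/def2-SVP in the gas phase for the bromo member, 18.5 kcal/mol, is higher than that for the formyl member, 14.0 kcal/mol.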